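`COC(=O)C[N+:1](=[CH2:7])[O-:6].COCC[C:8]#[CH:2]`

Let us start with what is on the board. N1 carries a positive formal charge, the oxygen O6, the methylene end C7 and a chain ending in the ester group. On the other partner, C8 carries the methoxyethyl chain, while C2 is the terminal alkyne carbon with its hydrogen. We write the step as `COC(=O)C[N+:1](=[CH2:7])[O-:6].COCC[C:8]#[CH:2]>>COCC[C:8]1=[CH:2][O:6][N:1](CC(=O)OC)[CH2:7]1`.

As drawn, from left to right, this step is a 1,3-dipolar cycloaddition of a nitrone to an alkyne.

Two bonds form, C7-C8 and O6-C2, and a ring of five atoms closes. C7-N1 drops to a single bond, and C8-C2 drops to a double bond.

What should this cost? The forecaster reasoned that the stiff pi system of the alkyne should make the barrier somewhat higher than with an alkene. It reasoned that trading the triple bond for new sigma bonds should make the step clearly exothermic. The forecaster expected a ring with a double bond to be less stabilized than a saturated one, and it thought the release of energy should stay moderate.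

Before any number, we fix our convention: what follows is electronic energy at ωB97M-V/def2-TZVP on geometries from B3LYP-D3(BJ)/def2-SVP in the gas phase, with each barrier counted from the separated molecules, wherever nothing else is named. For the climb to the saddle point, the calculation gives a barrier of 12.7 kcal/mol above the separated molecules, in electronic energy at ωB97M-V/def2-TZVP//B3LYP-D3(BJ)/def2-SVP in the gas phase. The blind forecast of 16.0 kcal/mol for the barrier in electronic energy above the separated molecules at ωB97M-V/def2-TZVP//B3LYP-D3(BJ)/def2-SVP in the gas phase proved 3.3 kcal/mol too high.

Now we walk through the kinds of energy on this same saddle point. Zero-point energy comes in next, with a barrier of 14.2 kcal/mol above the separated molecules, in electronic energy with zero-point energy at ωB97M-V/def2-TZVP//B3LYP-D3(BJ)/def2-SVP in the gas phase.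

The enthalpy of activation is the difference in heat content between the saddle point and the starting point, vibrational and thermal energy included. Enthalpy places the saddle point at a barrier of 13.6 kcal/mol above the separated molecules, in enthalpy at ωB97M-V/def2-TZVP//B3LYP-D3(BJ)/def2-SVP in the gas phase.

Free energy brings us to a barrier of 27.1 kcal/mol above the separated molecules, in free energy (harmonic, 1 atm) at ωB97M-V/def2-TZVP//B3LYP-D3(BJ)/def2-SVP in the gas phase. Treating the low modes after Grimme, we reach a barrier of 28.1 kcal/mol above the separated molecules, in free energy (low modes after Grimme, 1 atm) at ωB97M-V/def2-TZVP//B3LYP-D3(BJ)/def2-SVP in the gas phase. Moving the standard state, we write down a barrier of 25.3 kcal/mol above the separated molecules, in free energy (harmonic, 1 M) at ωB97M-V/def2-TZVP//B3LYP-D3(BJ)/def2-SVP in the gas phase. The low-mode treatment on that standard state leaves us with a barrier of 26.2 kcal/mol above the separated molecules, in free energy (low modes after Grimme, 1 M) at ωB97M-V/def2-TZVP//B3LYP-D3(BJ)/def2-SVP in the gas phase.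

So far every count has started from the separated molecules. The two partners also form a complex, and from that zero we read a barrier of 17.7 kcal/mol above the complex of the two partners, in electronic energy at ωB97M-V/def2-TZVP//B3LYP-D3(BJ)/def2-SVP in the gas phase. The same zero in free energy offers a barrier of 20.3 kcal/mol above the complex of the two partners, in free energy (harmonic, 1 M) at ωB97M-V/def2-TZVP//B3LYP-D3(BJ)/def2-SVP in the gas phase.

How far apart do the two zeros lie? Counted from the complex of the two partners the barrier in electronic energy at B3LYP-D3(BJ)/def2-SVP in the gas phase is 7.6 kcal/mol higher than counted from the separated molecules. Keep basis-set superposition in mind: with a double-zeta basis, partners that sit close use each other's basis functions, so the complex and the saddle point both come out a few kcal/mol too low relative to the separated molecules.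

Where does the step lead? The path closes with a -45.6 kcal/mol reaction energy between the minima at the two ends of the path, in electronic energy at ωB97M-V/def2-TZVP//B3LYP-D3(BJ)/def2-SVP in the gas phase. The same two minima show a -43.8 kcal/mol reaction energy between the minima at the two ends of the path, in electronic energy at B3LYP-D3(BJ)/def2-SVP in the gas phase. The two sides show a -54.3 kcal/mol reaction energy between the separate, relaxed molecules of the two sides, in electronic energy at ωB97M-V/def2-TZVP//B3LYP-D3(BJ)/def2-SVP in the gas phase. On the energy of the whole step, the blind forecast of -38.0 kcal/mol for the reaction energy in electronic energy between the separate, relaxed molecules of the two sides at ωB97M-V/def2-TZVP//B3LYP-D3(BJ)/def2-SVP in the gas phase proved 16.3 kcal/mol too high.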